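In `C[CH:7]=[C:1]=O.C[Si](C)(C)OC[CH:2]=[O:8]>>C[Si](C)(C)OC[C@@H:2]1[C@H:7](C)[C:1](=O)[O:8]1`, the ketene carbon C7 bears a methyl group and a hydrogen and is doubly bonded to C1, which bears only a second double bond, to the ketene oxygen. The aldehyde carbon C2 bears a hydrogen and a methylene group, and is doubly bonded to the aldehyde oxygen O8. As drawn, from left to right, this step is a [2+2] cycloaddition of a ketene with a carbonyl compound to a beta-lactone.

The left molecule is methylketene, whose two cumulated double bonds run from C7 through C1 to its oxygen. The right molecule is an aldehyde of two carbons, and its methylene carbon carries an oxygen capped by a trimethylsilyl group, so that the silyl ether oxygen stands one carbon away from C2. Neither molecule bears a formal charge, and the silicon atom with its three methyl groups stands outside the bonds that change.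

Two bonds form. C7-C2 joins the methyl-bearing end of the ketene to the aldehyde carbon, and C1-O8 joins the central ketene carbon to the aldehyde oxygen. In the same step, C7-C1 drops to a single bond and C2-O8 drops to a single bond.

New in the product is a four-membered ring of three carbons and one oxygen. C1 now bears the ring oxygen O8 in addition to its carbonyl oxygen, C7 bears C2 in addition to its methyl group and hydrogen, and C2 and C7 are both stereocentres as drawn.

Both barriers count from the separated molecules, at B3LYP-D3(BJ)/def2-SVP in the gas phase, with geometries and harmonic frequencies of that level; in this class two molecules meet at the saddle point. Vibrations keep half a quantum each even at absolute zero: the zero-point energy; its change on the way to the saddle point goes into the barrier. 17.4 kcal/mol in electronic energy, 19.2 kcal/mol with zero-point energy: a correction of +1.8 kcal/mol. Over 380 counted reactions of the class: a median of +1.6 kcal/mol, +1.2 kcal/mol to +1.9 kcal/mol for four in five. For a further reaction of the class: its electronic barrier plus 1.6 kcal/mol, margin 0.4 kcal/mol: enough in at least four of five counted reactions. 17.4 kcal/mol plus 1.6 kcal/mol makes 19.0 kcal/mol; computed: 19.2 kcal/mol; the gap, 0.2 kcal/mol, lies inside the margin.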